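`C=CC[N+:1](=[CH2:5])[O-:8].COC[CH:4]=[CH2:9]`

At the saddle point the reacting atoms N1, C5, C9, C4 and O8 form a ring of five atoms, in the endo arrangement. Three of them come from `C=CC[N+:1](=[CH2:5])[O-:8]`, where N1 carries a formal positive charge, is doubly bonded to the methylene carbon C5 and is singly bonded to the negatively charged O8. The other two come from the terminal alkene of `COC[CH:4]=[CH2:9]`, in which C4 bears the methoxymethyl group and C9 is the unsubstituted methylene end. In the product `C=CC[N:1]1[CH2:5][CH2:9][C@H:4](COC)[O:8]1` two new bonds are drawn: C5-C9 forms and O8-C4 forms. C5-N1 drops to a single bond, and so does C9-C4. Both formal charges are gone in the product, and C4 has become a stereocentre next to the ring oxygen. An allyl group stays on N1 throughout and takes no part in the bond changes.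

The saddle point and the minima on both sides were optimised at B3LYP-D3(BJ)/def2-SVP in the gas phase; every other level enters as a single point on these structures. How high is the barrier of this step, and by how much does the number differ when another level is applied to the same set of structures? As a convention, what follows is electronic energy at B3LYP-D3(BJ)/def2-SVP in the gas phase wherever nothing else is named, with each barrier counted from the separated molecules.

The shifts come before the barriers themselves, one level after another. To begin, set against B3LYP-D3(BJ)/def2-SVP, PBE0-D3(BJ)/def2-SVP//B3LYP-D3(BJ)/def2-SVP moves the barrier, counted from the separated molecules, by 0.9 kcal/mol, which counts as about the same, both in electronic energy in the gas phase. Next in the row, set against B3LYP-D3(BJ)/def2-SVP, ωB97X-D/def2-SVP//B3LYP-D3(BJ)/def2-SVP raises the barrier, counted from the separated molecules, by 2.3 kcal/mol, both in electronic energy in the gas phase. To close the row, set against B3LYP-D3(BJ)/def2-SVP, M06-2X/6-311+G(d,p)//B3LYP-D3(BJ)/def2-SVP raises the barrier, counted from the separated molecules, by 4.1 kcal/mol, both in electronic energy in the gas phase.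

Next come the barriers behind these shifts, in the same order of levels. The calculation starts with a barrier of 7.1 kcal/mol in electronic energy above the separated molecules at B3LYP-D3(BJ)/def2-SVP in the gas phase. The single point that was named next has a barrier of 6.2 kcal/mol in electronic energy above the separated molecules at PBE0-D3(BJ)/def2-SVP//B3LYP-D3(BJ)/def2-SVP in the gas phase. Then comes a barrier of 9.5 kcal/mol in electronic energy above the separated molecules at ωB97X-D/def2-SVP//B3LYP-D3(BJ)/def2-SVP in the gas phase. Two single points remain, and for one of them the calculation finds a barrier of 8.1 kcal/mol in electronic energy above the separated molecules at M06-2X/6-31G(d)//B3LYP-D3(BJ)/def2-SVP in the gas phase. For the other the result is a barrier of 11.2 kcal/mol in electronic energy above the separated molecules at M06-2X/6-311+G(d,p)//B3LYP-D3(BJ)/def2-SVP in the gas phase.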